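`C[C:4](=[CH2:8])[CH-:7][N+:1]#[C:3]c1ccccc1`

A phenyl group on C3 and two hydrogens on C8 mark the two ends of the chain in `C[C:4](=[CH2:8])[CH-:7][N+:1]#[C:3]c1ccccc1>>C[C:4]1=[CH:7][N:1]=[C:3](c2ccccc2)[CH2:8]1`. The step drawn here, read from left to right, is a 1,5-electrocyclisation of a C-vinyl nitrile ylide. The reactant is an open chain of five atoms, running C8, C4, C7, N1 and C3 in that sequence. C4 bears a methyl group, is double-bonded to the methylene end C8 and is singly bonded to C7. C7 carries one hydrogen and the formal negative charge; it is singly bonded to N1, which carries the formal positive charge and is triple-bonded to C3. C3 has two neighbours, N1 and the phenyl group, and C8 has one neighbour other than hydrogen, C4. The product is a neutral five-membered ring of four carbons and one nitrogen, with the methyl and phenyl groups as its substituents. On the product side the one new bond is C3-C8, and no bond is gone between any pair of labelled atoms. C4-C8 drops to a single bond and C7-C4 rises to a double bond. C3-N1, triple in the reactant, is a double bond in the product. Electronic energies in the gas phase are used throughout; by reaction energy is meant the difference between the reactant and the product, each at its lowest located minimum; both levels are run on one set of geometries, from B3LYP-D3(BJ)/def2-SVP. From B3LYP-D3(BJ)/def2-SVP to ωB97M-V/def2-TZVP this step's reaction energy goes from -42.4 kcal/mol to -50.0 kcal/mol: a shift of -7.6 kcal/mol. Within the class, over 99 counted steps, the same change of level shifts the reaction energy by -8.9 kcal/mol in the median, by -9.8 kcal/mol to -7.5 kcal/mol in eight of ten; this step is among those counted and lies inside that span. For a further step in this class, the class's rule gives its reaction energy at ωB97M-V/def2-TZVP as the one at B3LYP-D3(BJ)/def2-SVP less 8.9 kcal/mol, usually to within 1.4 kcal/mol, that span's farthest reach from its median; the margin tells how well the one level can stand in for the other in this class, not how accurate either is. This step by the rule: -42.4 kcal/mol less 8.9 kcal/mol comes to -51.3 kcal/mol; at ωB97M-V/def2-TZVP the calculation gives -50.0 kcal/mol, a gap of 1.3 kcal/mol, inside the margin.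

How often such an estimate holds was counted on some computed cases of the class; for further cases it may hold less often.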